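`ClC(Cl)(Cl)[C:1]([O:9][C@@H:6](Cc1ccccc1)[CH:5]=[CH2:7])=[NH:3]`

The ring of atoms in which the bonds change exists at the saddle point, and it has six members: N3, C1, O9, C6, C5 and C7. The step as drawn runs `ClC(Cl)(Cl)[C:1]([O:9][C@@H:6](Cc1ccccc1)[CH:5]=[CH2:7])=[NH:3]>>ClC(Cl)(Cl)[C:1](=[O:9])[NH:3][CH2:7]/[CH:5]=[CH:6]/Cc1ccccc1`.

As drawn, from left to right, this step is a [3,3]-sigmatropic rearrangement of an allylic imidate to an amide (the Overman type).

What is the starting molecule? It is the imidate `[CH2:7]=[CH:5][C@H:6](Cc1ccccc1)[O:9][C:1](=[NH:3])C(Cl)(Cl)Cl`. C1 carries the trichloromethyl group, is joined to O9 by a single bond and is joined to N3 by a double bond. N3 carries one hydrogen. O9 is joined to C6, a stereocentre that bears one hydrogen, a benzyl group and C5. C5 bears one hydrogen and is double-bonded to C7, a methylene end. Read from N3 to C7, the six atoms form an open chain in this molecule.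

What comes out at the other end? The product is the amide `[O:9]=[C:1]([NH:3][CH2:7]/[CH:5]=[CH:6]/Cc1ccccc1)C(Cl)(Cl)Cl`. C1 still carries the trichloromethyl group, but it now has a double bond to O9 and a single bond to N3. N3 keeps its hydrogen and is joined to C7. C7 is a methylene group bonded to C5, and C5 is double-bonded to C6. The new double bond is drawn trans, with the benzyl group on C6 and C7 on C5 at opposite sides. C6 is a stereocentre on the left of the arrow and an alkene carbon on the right.

Which bonds change? N3-C7 forms and O9-C6 breaks. The three-carbon unit is attached through C6 to oxygen in the imidate and through C7 to nitrogen in the amide. Between these two changes, C1-O9 rises to a double bond and N3-C1 drops to a single bond. On the carbon side, C6-C5 rises to a double bond and C5-C7 drops to a single bond. C1 is bonded to N3 and to O9 on both sides of the arrow.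

What sits at the reacting atoms? At the breaking bond, C6 bears the benzyl group, so the phenyl group stands one methylene away from that carbon. At the forming bond, C7 bears two hydrogens and N3 bears one. The trichloromethyl group stands on C1, between N3 and O9. C5, at the middle of the three-carbon unit, bears one hydrogen.

Energies are electronic, at B3LYP-D3(BJ)/def2-SVP in the gas phase, counted from the minimum at the reactant end of the path; how far a bond has come means the share made of its change in Wiberg bond order between the path's two ends. 25.0 kcal/mol up to the saddle point, -17.6 kcal/mol from end to end of the path. The saddle point has N3-C7 at 2.23 Å (bond order 0.27) and O9-C6 at 1.97 Å (bond order 0.38).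

On the mean the two forming and breaking bonds have come 43% of their way at the saddle point; the 221 steps of its class computed alike show a median of 44%, eight of ten between 41% and 47%: this step lies inside that span. Up to a reaction energy of -20.4 kcal/mol, their median, these steps make up the more downhill half, with saddle points at a median of 43%; the other half at 46%: 3 points apart, the more downhill half the less far along, but step by step the tie is weak (a correlation of +0.46 between reaction energy and progress; under +0.50): in this class the two halves do not part clearly; this step is of the less downhill half. Its class beside two others computed alike, in the order of their median reaction energies; each gives that median and the median of how far the bonds have come at the saddle points: 35 steps of the kind a 1,3-dipolar cycloaddition of a nitrile ylide to an imine: -56.2 kcal/mol, 26%; this step's own class, 221 steps: -20.4 kcal/mol, 44%; 60 steps of the kind a four-centre elimination of a hydrogen halide: +14.1 kcal/mol, 50%.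

Over the steps of this step's class the bond in N3-C7's place is the further along at the saddle point in 0 of every 100, the one in O9-C6's place in 94; in 6 the two are level or no call can be made; in this step O9-C6 is the further along. A next step of this step's class has 3 points to allow for around the class's median: eight of ten or more of its steps keep within that.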